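Look at the step as drawn: `Cc1ccc([S@H+:5][SiH2-:8])cc1>>Cc1ccc([S:5][SiH3:8])cc1`. What sits on the reacting atoms? S5 carries a benzene ring with a methyl group opposite the sulfur, it carries the hydrogen H5, and it bears a formal positive charge. Its neighbour Si8 carries two hydrogens of its own and a formal negative charge. And on the right-hand side? Both formal charges are gone, the former H5 sits on Si8, and S5 keeps its ring and its bond to Si8. So one bond must form, Si8-H5, and one must break, S5-H5.

The step drawn here, read from left to right, is a shift of a hydrogen from sulfur to silicon in the Lewis adduct of a silylene with a single thiol molecule, the second half of the insertion into the S-H bond, computed in the gas phase.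

You want a barrier for this shift, and a barrier always belongs to some level. Where do the structures come from? The saddle point and the minima on both sides were optimised at B3LYP-D3(BJ)/def2-SVP, and every other level you meet today is a single point on those structures. That leaves three open questions. How high is the barrier at each of the other levels? What does each level give for the reaction energy? And how far does each barrier lie from the number at the geometry's own level?

From here on, unless the sentence names something else, read every energy as electronic energy at B3LYP-D3(BJ)/def2-SVP in the gas phase and every barrier as measured from the reactant at its lowest located minimum.

Begin with the reference: the climb from the adduct comes out as a barrier of 13.1 kcal/mol in electronic energy above the reactant at its lowest located minimum at B3LYP-D3(BJ)/def2-SVP in the gas phase. Now keep the structures and take the next level. There the step has a barrier of 14.8 kcal/mol in electronic energy above the reactant at its lowest located minimum at B3LYP/6-31G(d)//B3LYP-D3(BJ)/def2-SVP in the gas phase. What about the level after that? The calculation gives a barrier of 17.5 kcal/mol in electronic energy above the reactant at its lowest located minimum at M06-2X/6-31G(d)//B3LYP-D3(BJ)/def2-SVP in the gas phase. And the last of the three? This shift of hydrogen carries a barrier of 15.4 kcal/mol in electronic energy above the reactant at its lowest located minimum at ωB97X-D/def2-SVP//B3LYP-D3(BJ)/def2-SVP in the gas phase.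

Now turn to the other end of the path, the product `Cc1ccc(S[SiH3])cc1`. What separates it from the adduct? The reference level puts down a reaction energy of -45.6 kcal/mol in electronic energy between the reactant and the product, each at its lowest located minimum at B3LYP-D3(BJ)/def2-SVP in the gas phase. Taking the levels in the same order, the next entry is a reaction energy of -47.5 kcal/mol in electronic energy between the reactant and the product, each at its lowest located minimum at B3LYP/6-31G(d)//B3LYP-D3(BJ)/def2-SVP in the gas phase. After it you have a reaction energy of -48.6 kcal/mol in electronic energy between the reactant and the product, each at its lowest located minimum at M06-2X/6-31G(d)//B3LYP-D3(BJ)/def2-SVP in the gas phase. The last entry is a reaction energy of -48.4 kcal/mol in electronic energy between the reactant and the product, each at its lowest located minimum at ωB97X-D/def2-SVP//B3LYP-D3(BJ)/def2-SVP in the gas phase.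

Back to the barriers, then, for the third question, and again in the same order of levels. For the first single point, with B3LYP-D3(BJ)/def2-SVP as the reference, B3LYP/6-31G(d)//B3LYP-D3(BJ)/def2-SVP gives a barrier, counted from the reactant at its lowest located minimum, that is 1.7 kcal/mol higher, in electronic energy in the gas phase. For the second, with B3LYP-D3(BJ)/def2-SVP as the reference, M06-2X/6-31G(d)//B3LYP-D3(BJ)/def2-SVP gives a barrier, counted from the reactant at its lowest located minimum, that is 4.4 kcal/mol higher, in electronic energy in the gas phase. And for the third, with B3LYP-D3(BJ)/def2-SVP as the reference, ωB97X-D/def2-SVP//B3LYP-D3(BJ)/def2-SVP gives a barrier, counted from the reactant at its lowest located minimum, that is 2.3 kcal/mol higher, in electronic energy in the gas phase.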